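Question: given the lactone `O=C1OC[C@H]1Cl` and its fragments `O=C=CCl` and `C=O`, how high is the barrier to the cleavage, how long are the two breaking bonds at the saddle point, and where on the path does that saddle point lie?

The forecaster thought at once of a four-membered ring that would come apart into two unsaturated fragments. The labelled reaction is `O=[C:2]1[O:4][CH2:5][C@H:8]1Cl>>O=[C:2]=[CH:8]Cl.[O:4]=[CH2:5]`. As drawn, the ring holds C2, O4, C5 and C8. C2 carries the exocyclic carbonyl oxygen and C8 carries the chlorine. C8-C5 breaks and O4-C2 breaks. C8-C2 rises to a double bond and C5-O4 rises to a double bond, so one fragment keeps C2 and C8 and the other keeps O4 and C5.

The forecaster reasoned that the trade of two single bonds for two new double bonds should cost energy on balance. It thought the cumulated fragment would be a costly group to make. From an energy-consuming step the forecaster inferred that the transition state should look like the fragments, and that both breaking bonds should already be long there. The forecaster argued that the two bonds would stretch unequally. It reasoned that the ring carbon-oxygen bond should go ahead, since positive character at C2 and negative character at O4 would be well supported by the carbonyl group and by the oxygen. The chlorine on C8 was thought to keep the carbon-carbon bond from trailing greatly, and the forecaster thought it would leave the order unchanged. The forecaster therefore expected O4-C2 to be the more stretched of the two at the saddle point. C8-C5 was expected to be the shorter of the pair. For the barrier the forecaster assumed that the cost of making the two fragments would be offset in part by the opening of the small ring. It thought the unequal distortion would add a further cost, so a high value was expected.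

Now to the optimised structures, beginning with the geometry. The starting lactone has C8-C5 at 1.54 Å at the reactant end of the path and O4-C2 at 1.37 Å. At the saddle point the carbon-carbon contact appears as C8-C5 at 2.37 Å at the transition state. For this distance, the forecast of 1.95 Å for C8-C5 was 0.42 Å too short. The ring carbon-oxygen contact stands as O4-C2 at 1.78 Å. The forecast of 2.10 Å for O4-C2 was 0.32 Å too long.

The next matter is how much bonding remains in these contacts. A word on terms: by bond order is meant the Wiberg bond order in the IAO basis, by charge the IAO charge, at B3LYP-D3(BJ)/def2-SVP. The analysis of the saddle point shows C8-C5 with a bond order of 0.28 at the transition state and O4-C2 with a bond order of 0.43. The two bonds that stay in the fragments appear as C8-C2 with a bond order of 1.36 and C5-O4 with a bond order of 1.50. As to the progress of each breaking bond, C8-C5 has covered 71% of the way to its product bond order, and O4-C2 has covered 61% of the way to its product bond order. In the calculation, the two breaking bonds have made 66% of their change in bond order on average. On the position of the saddle point along the path, the blind forecast that the transition state would be late holds: this is a late transition state.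

What remains is the energy. The convention is this: what follows is electronic energy at M06-2X/def2-TZVP on geometries from B3LYP-D3(BJ)/def2-SVP in the gas phase wherever nothing else is named, with each barrier counted from the minimum at the reactant end of the path. The two fragments lie at a reaction energy of 35.4 kcal/mol in electronic energy between the minima at the two ends of the path at M06-2X/def2-TZVP//B3LYP-D3(BJ)/def2-SVP in the gas phase. The climb to the saddle point comes out as a barrier of 58.9 kcal/mol in electronic energy above the minimum at the reactant end of the path at M06-2X/def2-TZVP//B3LYP-D3(BJ)/def2-SVP in the gas phase. Regarding that height, the blind forecast of 47.0 kcal/mol for the barrier in electronic energy above the minimum at the reactant end of the path at M06-2X/def2-TZVP//B3LYP-D3(BJ)/def2-SVP in the gas phase was 11.9 kcal/mol too low.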